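What has to be known about the step `COC(=O)[C:9]1=[C:3](C2CCC2)[CH2:4][C:7](=O)[O:2][CH2:5]1>>COC(=O)[C:9]([C:3](C1CCC1)=[CH2:4])=[CH2:5].O=[C:7]=[O:2]`, and in what order?

The forecaster thought first of the six-membered ring. That ring holds a double bond between C9 and C3, with C4 bonded to C3 and C5 bonded to C9. The remaining two ring atoms close the circle: C4 is bonded to C7, C7 to O2, and O2 to C5. C7 also carries a carbonyl oxygen, C9 carries the ester group and C3 the cyclobutyl group. Two bonds break, C4-C7 and C5-O2. C3-C9 drops to a single bond, while C4-C3 and C9-C5 rise to double bonds. O2-C7 rises to a double bond as well, and C7 leaves with its two oxygens. As drawn, from left to right, this step is a retro-hetero-Diels-Alder loss of carbon dioxide from a 3,6-dihydro-2-pyranone to a diene.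

How high did the forecaster put the barrier? The forecaster reasoned that the diene would gain only modest stabilisation and that carbon dioxide would appear only once both bonds had gone. The ester group on C9 should conjugate with the forming C9-C5 double bond and should ease the climb somewhat. The cyclobutyl group on C3 was expected to add little. From these points the forecaster inferred one value for the barrier.

Would the two breaking bonds stretch alike? The forecaster argued that C5-O2 would be the more polar and weaker bond and that the oxygen lone pairs would assist its cleavage. It expected C5-O2 to stretch slightly less and C4-C7 to stretch more, with the developing conjugation with the ester driving C4-C7. The forecaster guessed a distance for each of the two. And where on the path would the saddle point lie? Bond breaking should be advanced in both partial bonds, while the geometries of the diene and of carbon dioxide should still be unfinished. The forecaster concluded that the transition state would be central.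

Now the calculation, and its terms need fixing before any energy can be read. What follows is electronic energy at ωB97X-D/def2-SVP on geometries from B3LYP-D3(BJ)/def2-SVP in the gas phase wherever nothing else is named, with each barrier counted from the minimum at the reactant end of the path. How do the two ends of the step compare? The calculation assigns the step a 3.5 kcal/mol reaction energy in electronic energy between the minima at the two ends of the path at ωB97X-D/def2-SVP//B3LYP-D3(BJ)/def2-SVP in the gas phase.

What does the climb cost on the way there, and how much hangs on the method? On the geometries optimised at B3LYP-D3(BJ)/def2-SVP, the saddle point's and those of the minima on both sides, the barrier in electronic energy above the minimum at the reactant end of the path in the gas phase comes to 38.8 kcal/mol at B3LYP-D3(BJ)/def2-SVP, 37.7 kcal/mol at B3LYP-D3(BJ)/6-31G(d), 43.9 kcal/mol at M06-2X/6-311+G(d,p), 44.1 kcal/mol at PBE0-D3(BJ)/def2-SVP and 46.3 kcal/mol at ωB97X-D/def2-SVP. The blind forecast of 38.0 kcal/mol for the barrier in electronic energy above the minimum at the reactant end of the path at ωB97X-D/def2-SVP//B3LYP-D3(BJ)/def2-SVP in the gas phase lies 8.3 kcal/mol under the calculated value.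

Does a surrounding medium shift the climb? Going from the gas phase to a conductor-like polarizable continuum model of acetonitrile at B3LYP-D3(BJ)/def2-SVP, in electronic energy, moves the barrier, counted from the reactant at its lowest located minimum, by 0.8 kcal/mol, which counts as about the same. Going from the gas phase to a conductor-like polarizable continuum model of toluene at B3LYP-D3(BJ)/def2-SVP, in electronic energy, moves the barrier, counted from the reactant at its lowest located minimum, by 0.4 kcal/mol, which counts as about the same.

What happens to the geometry of the ring? The reactant supplies the baseline for the carbon-carbon bond, with C4-C7 at 1.52 Å at the reactant end of the path, and the saddle point of the step has C4-C7 at 1.82 Å at the transition state. The forecast of 2.20 Å for C4-C7 is 0.38 Å longer than the calculated value. The same question goes to the carbon-oxygen bond, where the optimised reactant has C5-O2 at 1.43 Å at the reactant end of the path and the saddle point has C5-O2 at 2.17 Å at the transition state. The forecast of 2.08 Å for C5-O2 is 0.09 Å shorter than the calculated value and counts as a hit. The guess that C4-C7 would stretch more than C5-O2 does not hold: C5-O2 stretches more.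

What do the bond orders add to these distances? Bond orders are Wiberg bond orders in the IAO basis and charges are IAO charges, at B3LYP-D3(BJ)/def2-SVP. The saddle point carries C4-C7 with a bond order of 0.56 at the transition state and C5-O2 with a bond order of 0.27. And what of the bonds around them? The same structure carries C4-C3 with a bond order of 1.33 and C9-C5 with a bond order of 1.50. Beside them stand O2-C7 with a bond order of 1.54 and C3-C9 with a bond order of 1.26.

Does the path pause anywhere on the way? The path has a single stage. Which of the breaking bonds moves first along it? Along the path C4-C7 lags behind C5-O2. How far has each one come in numbers? C4-C7 stands at 41% of its change in bond order at the transition state, and C5-O2 stands at 71% of its change in bond order. Where does that leave the saddle point as a whole? The two breaking bonds have made 56% of their change in bond order on average. The blind forecast that the transition state would be central holds: the transition state is central. On the same geometries the more reliable ωB97M-V/def2-TZVP gives this step a barrier of 43.4 kcal/mol and a reaction energy of -1.4 kcal/mol. In electronic energy the step then lies too near zero to be called uphill or downhill.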